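Two bonds have to be broken in `CC(=O)[C:4]1=[CH:9][C@@H:1](C)[S:7](=O)(=O)[CH2:5]1`, and you can name them straight from the drawing: C1-S7 and C5-S7. Between atoms that start apart, no new bond is needed. Now read the molecule. The ring as drawn has five atoms. S7 carries two oxygens, C1 carries a methyl group and C4 carries an acetyl group. And where is the double bond at the start? Between C9 and C4.

What happens once S7 departs with its two oxygens as `O=S=O`? The carbons reorganise: C1-C9 rises to a double bond, C4-C5 rises to a double bond, and C9-C4 drops to a single bond. C5 ends up as a methylene end, and the acetyl group stays on C4.

So where is the fork, if the bonds are the same on both sides? Look at the new double bond. C1 holds the methyl group and C9 holds C4, and these two groups can lie in two ways across C1-C9. In the Z-alkene they stand on the same side, in the E-alkene on opposite sides. Here is the first path, drawn with its labels: `CC(=O)[C:4]1=[CH:9][C@@H:1](C)[S:7](=O)(=O)[CH2:5]1>>CC(=O)[C:4](/[CH:9]=[CH:1]\C)=[CH2:5].O=[S:7]=O`. It ends in the Z-alkene `C=C(/C=C\C)C(C)=O`. Here is the second: `CC(=O)[C:4]1=[CH:9][C@H:1](C)[S:7](=O)(=O)[CH2:5]1>>CC(=O)[C:4](/[CH:9]=[CH:1]/C)=[CH2:5].O=[S:7]=O`. It ends in the E-alkene `[CH2:5]=[C:4](/[CH:9]=[CH:1]/C)C(C)=O`. Compare the two starting drawings and you will see opposite configurations written at C1. The two are mirror images, and the hand drawn is arbitrary: either enantiomer can take either path.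

That leaves you with some open questions. Where on each path does the saddle point stand? How high is each barrier? And do the two transition states differ in the way the two bonds go?

A word on the yardstick for bonds and atoms: bond orders are Wiberg bond orders in the IAO basis and charges are IAO charges, at B3LYP-D3(BJ)/def2-SVP. Take the position of the saddle points now. In the calculation, the transition state is central in both paths.

Next, the heights. Barriers are counted from the reactant at its lowest located minimum; unless something else is named they are given in electronic energy, in the gas phase, at ωB97M-V/def2-TZVP//B3LYP-D3(BJ)/def2-SVP. Put the two paths side by side: from the Z-alkene path to the E-alkene path the barrier in electronic energy above the reactant at its lowest located minimum at ωB97M-V/def2-TZVP//B3LYP-D3(BJ)/def2-SVP in the gas phase goes down by 5.6 kcal/mol, from 38.5 kcal/mol to 32.9 kcal/mol. The verdict on this pair is plain: the E-alkene path is favoured over the Z-alkene path, of the paths computed.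

In what, then, do the two transition states differ? Begin with the overall progress and the two carbons that hold the sulfur: the two paths are about the same in the mean share of their change in bond order that the two breaking bonds have made, the charge on C1 and the charge on C5, all at the transition state. And the balance between the two breaking bonds? The synchronicity at the Z-alkene transition state, 0.84, is larger than that at the E-alkene transition state, 0.75. Which bond has come further on the E-alkene path? There, the computed structure answers plainly: at the E-alkene transition state, C5-S7 is less advanced than C1-S7. What about S7 itself, the atom that departs? The charge on S7 at the E-alkene transition state, 1.52 e, is more positive than that at the Z-alkene transition state, 1.49 e.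

How do the two paths compare from end to end, reactant against separated products? The reaction energy in electronic energy between the separate, relaxed molecules of the two sides at ωB97M-V/def2-TZVP//B3LYP-D3(BJ)/def2-SVP in the gas phase on the Z-alkene path, 21.2 kcal/mol, and that on the E-alkene path, 20.2 kcal/mol, are about the same. Close by setting a second pair of barriers beside the pair you have seen: the barrier in electronic energy above the reactant at its lowest located minimum at B3LYP-D3(BJ)/def2-SVP in the gas phase on the Z-alkene path, 23.5 kcal/mol, is higher than that on the E-alkene path, 19.2 kcal/mol.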